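A forecaster working from the structures alone could see which atoms are joined and which bonds must change, but could see no energy, no length and no charge from the calculation. The reaction as drawn is `c1ccc(-[c:5]2o[cH:9][cH:7][cH:4]2)cc1.FC(F)C[CH:6]=[O:3]>>FC(F)C[C@@H:6]1[C@H:9]2O[C@:5](c3ccccc3)([CH:4]=[CH:7]2)[O:3]1`. The step drawn here, read from left to right, is a hetero-Diels-Alder reaction of a diene with a heterodienophile. Partner A is `c1ccc(-[c:5]2[cH:4][cH:7][cH:9]o2)cc1`, which bears C4, C5, C7 and C9, and partner B is `[O:3]=[CH:6]CC(F)F`, which bears O3 and C6.

In the drawing, the phenyl group stands on C5 of the five-membered ring, next to the ring oxygen, and C9 on the other side of that oxygen carries a hydrogen. Two bonds form, C9-C6 and C5-O3. C6-O3 drops to a single bond. C7-C4 rises to a double bond, while C9-C7 and C4-C5 drop to single bonds. The ring oxygen stays bonded to C5 and C9 and ends up as a bridge in the bicyclic product.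

The forecaster reasoned that the furan ring would pay dearly for losing its ring stabilization. It thought that the aldehyde should be a poor partner. The forecaster judged that the difluoromethyl group would give the carbonyl only a modest pull. The forecaster concluded that both costs should weigh on the barrier.

The forecaster pictured C9-C6 as the bond that should form first, because carbon-carbon overlap should develop sooner and the unsubstituted C9 should be the more nucleophilic end facing the carbonyl carbon. It expected C5-O3 to trail, because that bond would join the phenyl-bearing carbon to the less reactive oxygen. The forecaster concluded that C5-O3 should be the longer of the two at the transition state. Because the reaction should release little energy and the barrier should be costly, the forecaster expected a transition state midway along the path.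

How high is the climb? Unless something else is named, an energy here is an electronic energy with zero-point energy at M06-2X/def2-TZVP on geometries from B3LYP-D3(BJ)/def2-SVP in the gas phase and a barrier is counted from the separated molecules. The path computed for this step runs through the endo saddle point, though the exo one is lower in energy. One set of structures, the saddle point and the minima on both sides as optimised at B3LYP-D3(BJ)/def2-SVP, gives a barrier in electronic energy with zero-point energy above the separated molecules in the gas phase of 23.0 kcal/mol at B3LYP-D3(BJ)/def2-SVP, 29.4 kcal/mol at B3LYP/6-31G(d), 24.5 kcal/mol at ωB97M-V/def2-TZVP, 24.1 kcal/mol at ωB97X-D/def2-SVP and 27.3 kcal/mol at M06-2X/def2-TZVP. The blind forecast of 27.0 kcal/mol for the barrier in electronic energy with zero-point energy above the separated molecules at M06-2X/def2-TZVP//B3LYP-D3(BJ)/def2-SVP in the gas phase was 0.3 kcal/mol too low, which counts as a hit. The step as a whole comes to a 7.6 kcal/mol reaction energy at M06-2X/def2-TZVP//B3LYP-D3(BJ)/def2-SVP in the gas phase, in electronic energy with zero-point energy, between the separate, relaxed molecules of the two sides. Continuum solvent enters as well: the barrier, counted from the separated molecules, rises by 1.4 kcal/mol on the way from the gas phase into the SMD (solvation model based on density) continuum model of acetonitrile, at B3LYP-D3(BJ)/def2-SVP, in electronic energy. For the other solvent, the barrier, counted from the separated molecules, moves by 0.9 kcal/mol on the way from the gas phase into the SMD (solvation model based on density) continuum model of toluene, at B3LYP-D3(BJ)/def2-SVP, in electronic energy: the two values count as about the same. On the orbitals, the gap from the HOMO of partner A to the LUMO of partner B at B3LYP-D3(BJ)/def2-SVP, 4.5 eV, is smaller than the gap from the HOMO of partner B to the LUMO of partner A at B3LYP-D3(BJ)/def2-SVP, 6.5 eV.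

Now the geometry of the saddle point. The calculation places C9-C6 at 1.76 Å at the transition state, and the forecast of 2.05 Å for C9-C6 was 0.29 Å too long. On the oxygen side the structure shows C5-O3 at 2.06 Å. The forecast of 2.40 Å for C5-O3 was 0.34 Å too long. For scale, the finished bonds measure C9-C6 at 1.57 Å at the product end of the path and C5-O3 at 1.46 Å.

How far has each bond come? The bond orders are of Wiberg's kind, in the IAO basis and the charges are IAO charges, at B3LYP-D3(BJ)/def2-SVP. Partner A has given up 0.35 e of charge at the transition state, and partner B has taken up 0.35 e of charge at the transition state. The carbonyl oxygen shows O3 with a charge of -0.37 e at the reactant end of the path and O3 with a charge of -0.54 e at the transition state. The two new bonds compare directly: the bond order of C9-C6 at the transition state, 0.69, is larger than that of C5-O3, 0.33. Within the old ring, the structure has a C7-C4 bond order of 1.66 at the transition state, a C9-C7 bond order of 1.14 and a C4-C5 bond order of 1.18. The carbonyl bond stands at a C6-O3 bond order of 1.27. The path has a single stage, and along the path C5-O3 lags behind C9-C6. C9-C6 has made 73% of its change in bond order at the transition state, and C5-O3 has made 37% of its change in bond order. The two forming bonds have made 55% of their change in bond order on average. The blind forecast that the transition state would be central holds: this is a central transition state.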